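Start with the groups at the reacting atoms in `COC(=O)c1ccc([C:5]2=[C:4](C#N)[C@H:6]3O[C@@H:3]2[CH:7]=[CH:2]3)cc1>>COC(=O)c1ccc([C:5]#[C:4]C#N)cc1.o1[cH:6][cH:2][cH:7][cH:3]1`: C4 carries a cyano group, C5 carries a benzene ring with a methyl ester group in the para position, and C3 and C6, the two bridgehead carbons, each carry one hydrogen and the bridging oxygen. As drawn, from left to right, this step is a retro-Diels-Alder loss of an alkyne from a 7-oxanorbornadiene to a furan. What is the molecule on the left? It is a bicycle: the carbons C3, C5, C4, C6, C2 and C7 make up a six-membered ring, and one oxygen bridges C3 and C6. That ring holds two double bonds, one between C5 and C4, the other between C2 and C7. Now look at what each of these two-carbon bridges bears. C7 and C2 carry one hydrogen each and no substituent, while C5 and C4 hold the two substituents, one on each atom. How many molecules do you count? One on the left, two on the right, and no atom is gained or lost. Which bonds break, then? Two single bonds do: C6-C4 and C3-C5. These are the two links that tie the substituted bridge to the bridgeheads. The oxygen keeps both of its bonds to carbon. What about the bonds that stay? Four of them change their order. C5-C4 rises to a triple bond. C6-C2 and C7-C3 gain double-bond character, and C2-C7 drops to a single bond. On the right, the alkyne `COC(=O)c1ccc([C:5]#[C:4]C#N)cc1` has the benzene ring on C5 and the cyano group on C4 at the ends of its triple bond, and furan `c1ccoc1` is a five-membered ring of the oxygen and four carbons, each carbon bearing one hydrogen. Counted from the reactant at its lowest located minimum; in this class one molecule passes through the saddle point; all at B3LYP-D3(BJ)/def2-SVP, geometries and harmonic frequencies too, as an ideal gas at 298.15 K and 1 atm. A Gibbs free energy of activation adds to the electronic barrier the changes in zero-point energy, thermal enthalpy and, times minus the temperature, entropy. The barrier goes from 32.8 kcal/mol in electronic energy to 29.5 kcal/mol in free energy: by -3.3 kcal/mol. One molecule keeps its translation and nearly all its rotation: the entropy term alone comes to -1.5 kcal/mol. In the 196 reactions counted for this class the median correction is -3.8 kcal/mol, four in five from -4.4 kcal/mol to -3.0 kcal/mol; here it lies inside that range. A margin of 0.8 kcal/mol around the electronic barrier less 3.8 kcal/mol took in at least four in five of these reactions: keep it for a further reaction. Here: 32.8 kcal/mol less 3.8 kcal/mol leaves 29.0 kcal/mol, against 29.5 kcal/mol computed: 0.5 kcal/mol apart, inside the margin.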